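Which bonds change in the step `CC(C)[CH:8]=[C:1]=O.COC(C)=[C:7]=[O:6]>>CO/C(C)=[C:7]1\[C@H:8](C(C)C)[C:1](=O)[O:6]1`, and how far and which way is its reaction energy corrected, by the count of molecules and by the class of the step?

Two bonds have to be made, C8-C7 and C1-O6, and no pair of bonded atoms comes apart: C8-C1 drops to a single bond, and C7-O6 drops to a single bond. The step drawn here, read from left to right, is a [2+2] cycloaddition of two ketenes to a 4-alkylidene beta-lactone (the diketene type).

The left side holds two separate ketenes. In `CC(C)[CH:8]=[C:1]=O`, C1 is the central carbon of the ketene and C8 is the carbon doubly bonded to it, bearing an isopropyl group and one hydrogen. In `COC(C)=[C:7]=[O:6]`, C7 is the central carbon of the ketene and O6 is its oxygen, while the carbon at the other end of the ketene bears a methoxy group and a methyl group. The right side is one molecule, `CO/C(C)=[C:7]1/[O:6][C:1](=O)[C@H:8]1C(C)C`, with a four-membered ring. O6 becomes the ring oxygen of the lactone, and C1 becomes its carbonyl carbon. C7 becomes the ring carbon that carries the alkylidene double bond. C8 is a stereocentre in the product, drawn as one configuration, and the alkylidene double bond is drawn as one geometry.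

Everything here is at B3LYP-D3(BJ)/def2-SVP in the gas phase, the geometries and harmonic frequencies too; both reaction energies are taken between the separate, relaxed molecules of the two sides, the reactant side's energy being taken off the product side's; throughout this class two molecules become one. The electronic reaction energy of this step, -42.0 kcal/mol, becomes -37.6 kcal/mol with zero-point energy: the correction amounts to +4.4 kcal/mol. Zero-point energy is what vibrations hold even at absolute zero; two molecules end as one, so free motion has turned into further vibrations, and the product side holds more zero-point energy. Leaving the class aside and counting all 22,029 computed steps in which two molecules become one, none larger than 28 non-hydrogen atoms, +4.5 kcal/mol is the median correction, and from +3.4 kcal/mol to +5.6 kcal/mol lie four in five; where no class is known, add 4.5 kcal/mol to the electronic reaction energy and keep a margin of 1.1 kcal/mol. That margin comes from the classes counted, most of them cycloadditions, and holds less often outside them. In this one class 134 steps are counted: median correction +4.1 kcal/mol, four fifths of them between +3.8 kcal/mol and +4.7 kcal/mol; the step told here stands inside that range. For a further step of the class: add 4.1 kcal/mol to its electronic reaction energy to obtain the one with zero-point energy; margin 0.6 kcal/mol, that range's farthest reach from its median; a margin here is on the correction alone, not on the reaction energy's own accuracy. Here the rule by the count of molecules yields -37.5 kcal/mol and the calculation -37.6 kcal/mol: a gap of 0.1 kcal/mol, inside that rule's margin of 1.1 kcal/mol. The class's rule yields -42.0 kcal/mol plus 4.1 kcal/mol, that is -37.9 kcal/mol, and leaves 0.3 kcal/mol to the computed -37.6 kcal/mol: inside the class's margin of 0.6 kcal/mol; the nearer estimate is the coarser one.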